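Here is the step I have to run in my head: `C=C[N:3]=[N+:5]=[N-:1].CCC[C:7]1=[CH:8]CCC1>>C=C[N:3]1[N:5]=[N:1][C@@H:8]2CCC[C@:7]12CCC`. I start with what sits on the reacting atoms. N3 carries the vinyl group. N5 stands between N3 and N1, and N1 is the open end of the azide. C7 carries the propyl chain and has no hydrogen. C8 carries one hydrogen. C7 and C8 share a double bond inside a ring of five carbons.

I commit to the bond count. Two bonds form: N3-C7 and N1-C8. C7-C8 drops to a single bond, and so does N3-N5. The product has a new ring of five atoms: N3, N5, N1, C8 and C7.

The step drawn here, read from left to right, is a 1,3-dipolar cycloaddition of an azide to an alkene.

Now for the height of the climb. The forecaster expected the trisubstituted alkene to raise the barrier above that of a simple azide adding to a terminal alkene. The forecaster reasoned that joining N3 to C7 would be the costliest pairing. The forecaster judged that neither partner was electronically activated. It expected a price for bending the azide and for pyramidalizing C7 and C8.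

Then I look at where the step ends. The forecaster reasoned that two sigma bonds in place of two pi bonds would release energy. It expected some relief at the ring double bond. It expected the bicyclic product with its quaternary carbon to cost energy. It expected a further cost from losing the stabilization of the alkene's three substituents. It concluded that these terms would partly cancel.

I need a convention before I touch an energy: unless the sentence names something else, read every energy as electronic energy at ωB97M-V/def2-TZVP on geometries from B3LYP-D3(BJ)/def2-SVP in the gas phase and every barrier as measured from the separated molecules.

I take the bare saddle point. The calculation finds a barrier that comes to 18.4 kcal/mol above the separated molecules, in electronic energy at ωB97M-V/def2-TZVP//B3LYP-D3(BJ)/def2-SVP in the gas phase.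

The blind forecast of 25.0 kcal/mol for the barrier in electronic energy above the separated molecules at ωB97M-V/def2-TZVP//B3LYP-D3(BJ)/def2-SVP in the gas phase came out 6.6 kcal/mol too high.

I go through the kinds of energy one at a time. With zero-point energy I reach a barrier that comes to 19.2 kcal/mol above the separated molecules, in electronic energy with zero-point energy at ωB97M-V/def2-TZVP//B3LYP-D3(BJ)/def2-SVP in the gas phase.

The enthalpy of activation is the difference in enthalpy between the transition state and the separated molecules, with zero-point and thermal energy counted in. For this step I get a barrier that comes to 18.8 kcal/mol above the separated molecules, in enthalpy at ωB97M-V/def2-TZVP//B3LYP-D3(BJ)/def2-SVP in the gas phase.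

Free energy is the next kind, and here I have a barrier that comes to 31.9 kcal/mol above the separated molecules, in free energy (harmonic, 1 atm) at ωB97M-V/def2-TZVP//B3LYP-D3(BJ)/def2-SVP in the gas phase.

I turn to the treatment of the low modes. That version shows a barrier that comes to 32.6 kcal/mol above the separated molecules, in free energy (low modes after Grimme, 1 atm) at ωB97M-V/def2-TZVP//B3LYP-D3(BJ)/def2-SVP in the gas phase.

The standard state is the last thing I change. The harmonic treatment now shows a barrier that comes to 30.0 kcal/mol above the separated molecules, in free energy (harmonic, 1 M) at ωB97M-V/def2-TZVP//B3LYP-D3(BJ)/def2-SVP in the gas phase. The low-mode treatment shows a barrier that comes to 30.7 kcal/mol above the separated molecules, in free energy (low modes after Grimme, 1 M) at ωB97M-V/def2-TZVP//B3LYP-D3(BJ)/def2-SVP in the gas phase.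

Now I follow the step to its end. The step has a -35.3 kcal/mol reaction energy between the separate, relaxed molecules of the two sides, in electronic energy at ωB97M-V/def2-TZVP//B3LYP-D3(BJ)/def2-SVP in the gas phase.

The blind forecast of -24.0 kcal/mol for the reaction energy in electronic energy between the separate, relaxed molecules of the two sides at ωB97M-V/def2-TZVP//B3LYP-D3(BJ)/def2-SVP in the gas phase came out 11.3 kcal/mol too high.

The path shows a -29.4 kcal/mol reaction energy between the minima at the two ends of the path, in electronic energy at ωB97M-V/def2-TZVP//B3LYP-D3(BJ)/def2-SVP in the gas phase.

The geometry method shows a -25.0 kcal/mol reaction energy between the minima at the two ends of the path, in electronic energy at B3LYP-D3(BJ)/def2-SVP in the gas phase.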